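Start with what the drawing holds: `C[c:4]1[n:9][n:8][cH:11][n:7][n:10]1.CC(C)[C:3]#[CH:1]>>CC(C)[C:3]1=[CH:1][C@H:11]2[N:8]=[N:9][C@:4]1(C)[N:10]=[N:7]2`. C4 carries a methyl group and C11 a hydrogen, and each of these ring carbons sits between two ring nitrogens: C4 between N9 and N10, C11 between N8 and N7. On the alkyne, C3 carries an isopropyl group and C1 a hydrogen. The new bonds are C4-C3 and C11-C1. C3 joins C4, so the isopropyl group and the methyl group end up on neighbouring carbons. The step drawn here, read from left to right, is a Diels-Alder reaction of an azine with an alkyne.

What would one expect from these structures? The forecaster reasoned that the four ring nitrogens would make the ring carbons electrophilic. It thought the methyl group would dull that slightly. The isopropyl group was thought to be only a mild donor to the alkyne. The forecaster argued that the neighbouring groups would burden the transition state. It also reasoned that the ring would give up some stabilisation and that the alkyne would have to bend at both ends. From that the forecaster inferred a figure for the barrier. For the reaction energy, the forecaster reasoned that two new carbon-carbon sigma bonds would outweigh the lost pi bonding. It assumed that the bicyclic cage would hold back part of the release.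

How high is the barrier, and high in what sense? A convention has to come before any figure: unless something else is named, an energy here is an electronic energy at ωB97M-V/def2-TZVP on geometries from B3LYP-D3(BJ)/def2-SVP in the gas phase and a barrier is counted from the separated molecules. The calculation gives a barrier that comes to 18.8 kcal/mol in electronic energy above the separated molecules at ωB97M-V/def2-TZVP//B3LYP-D3(BJ)/def2-SVP in the gas phase. For the height itself, the blind forecast of 25.0 kcal/mol for the barrier in electronic energy above the separated molecules at ωB97M-V/def2-TZVP//B3LYP-D3(BJ)/def2-SVP in the gas phase proved 6.2 kcal/mol too high.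

Is that one figure enough? Zero-point energy enters next, and with it the step has a barrier that comes to 20.2 kcal/mol in electronic energy with zero-point energy above the separated molecules at ωB97M-V/def2-TZVP//B3LYP-D3(BJ)/def2-SVP in the gas phase. Enthalpy gives a barrier that comes to 19.4 kcal/mol in enthalpy above the separated molecules at ωB97M-V/def2-TZVP//B3LYP-D3(BJ)/def2-SVP in the gas phase. The step in free energy shows a barrier that comes to 34.7 kcal/mol in free energy (harmonic, 1 atm) above the separated molecules at ωB97M-V/def2-TZVP//B3LYP-D3(BJ)/def2-SVP in the gas phase.

What happens to the soft vibrations? The treatment of low modes after Grimme places each vibration's entropy between that of a harmonic oscillator and that of a free rotor, the closer to the rotor the softer the vibration, while zero-point energy and enthalpy stay harmonic. That treatment gives a barrier that comes to 34.4 kcal/mol in free energy (low modes after Grimme, 1 atm) above the separated molecules at ωB97M-V/def2-TZVP//B3LYP-D3(BJ)/def2-SVP in the gas phase.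

The standard state remains to be asked about. The harmonic treatment then gives a barrier that comes to 32.8 kcal/mol in free energy (harmonic, 1 M) above the separated molecules at ωB97M-V/def2-TZVP//B3LYP-D3(BJ)/def2-SVP in the gas phase. The low-mode treatment gives a barrier that comes to 32.5 kcal/mol in free energy (low modes after Grimme, 1 M) above the separated molecules at ωB97M-V/def2-TZVP//B3LYP-D3(BJ)/def2-SVP in the gas phase.

What of the method itself, with the structures left as they are? Across the methods, on the geometries optimised at B3LYP-D3(BJ)/def2-SVP, the saddle point's and those of the minima on both sides, the barrier in electronic energy above the separated molecules in the gas phase comes to 14.4 kcal/mol at B3LYP-D3(BJ)/def2-SVP, 22.4 kcal/mol at B3LYP/6-31G(d), 18.6 kcal/mol at ωB97X-D/6-311+G(d,p), 20.5 kcal/mol at ωB97X-D/def2-TZVP and 18.8 kcal/mol at ωB97M-V/def2-TZVP.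

Counted from the geometry's own method, what does each change do? In electronic energy in the gas phase, the change from B3LYP-D3(BJ)/def2-SVP to B3LYP/6-31G(d)//B3LYP-D3(BJ)/def2-SVP raises the barrier, counted from the separated molecules, by 8.0 kcal/mol. Likewise, in electronic energy in the gas phase, the change from B3LYP-D3(BJ)/def2-SVP to ωB97X-D/6-311+G(d,p)//B3LYP-D3(BJ)/def2-SVP raises the barrier, counted from the separated molecules, by 4.2 kcal/mol. Finally, in electronic energy in the gas phase, the change from B3LYP-D3(BJ)/def2-SVP to ωB97X-D/def2-TZVP//B3LYP-D3(BJ)/def2-SVP raises the barrier, counted from the separated molecules, by 6.1 kcal/mol.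

Where does the step lead? The step has a reaction energy of -32.9 kcal/mol in electronic energy between the minima at the two ends of the path at ωB97M-V/def2-TZVP//B3LYP-D3(BJ)/def2-SVP in the gas phase. It also has a reaction energy of -31.3 kcal/mol in electronic energy between the minima at the two ends of the path at B3LYP-D3(BJ)/def2-SVP in the gas phase. The calculation yields a reaction energy of -38.8 kcal/mol in electronic energy between the separate, relaxed molecules of the two sides at ωB97M-V/def2-TZVP//B3LYP-D3(BJ)/def2-SVP in the gas phase. The blind forecast of -20.0 kcal/mol for the reaction energy in electronic energy between the separate, relaxed molecules of the two sides at ωB97M-V/def2-TZVP//B3LYP-D3(BJ)/def2-SVP in the gas phase proved 18.8 kcal/mol too high.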